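Study notes, groups on the reacting atoms, read off `C[C@@H]1[C@@H](C(=O)N(C)C)[C@@:2]2(C)[N:3]=[N:6][C@@H:9]1[N:1]=[N:8]2>>C[C@@H]1[C@@H](C(=O)N(C)C)[C:2](C)=[N:3][N:6]=[CH:9]1.[N:1]#[N:8]`: C2, one bridgehead of the reactant, carries a methyl group, and C9, the other bridgehead, carries a hydrogen. As drawn, from left to right, this step is a retro-Diels-Alder loss of dinitrogen from the bicyclic adduct of an azine and an alkene. Three bridges join the two bridgeheads, each of two atoms. In one bridge N3 and N6 are double-bonded to each other, with N3 on C2 and N6 on C9. In the second, N8 and N1 are double-bonded to each other, with N8 on C2 and N1 on C9. The third bridge is all carbon: the carbon on C2 bears the dimethylamide group and a hydrogen, and the carbon on C9 bears a methyl group and a hydrogen. The right side of the arrow has two molecules. One is dinitrogen, made of N1 and N8. The other is a six-membered ring of four carbons and two adjacent nitrogens, with two carbon-nitrogen double bonds in it. Gone are C2-N8 and N1-C9, the two bonds that tied the second bridge to the bridgeheads. No new bond joins atoms that were apart in the reactant. The rest is bond order: C2-N3 rises to a double bond, C9-N6 rises to a double bond, N3-N6 drops to a single bond, and N8-N1 rises to a triple bond. C2 ends with three neighbours: its methyl group, N3 and the amide-bearing ring carbon. C9 also ends with three: its hydrogen, N6 and the methyl-bearing ring carbon. C2 and C9 carry stereo marks in the reactant and none in the product. One set of geometries, optimised at B3LYP-D3(BJ)/def2-SVP, serves both levels; reaction energies are differences between the separate, relaxed molecules of the two sides; electronic energies in the gas phase are used throughout. For this step the calculation gives a reaction energy of -34.0 kcal/mol at B3LYP-D3(BJ)/def2-SVP and of -39.8 kcal/mol at B3LYP-D3(BJ)/def2-TZVP: a shift of -5.8 kcal/mol. Among the 538 steps counted for this class, the shift has a median of -5.9 kcal/mol, eight of ten from -6.4 kcal/mol to -5.3 kcal/mol; among those counted, this step lies inside that span. Given a further step of the class, its reaction energy at B3LYP-D3(BJ)/def2-SVP less 5.9 kcal/mol stands for the one at B3LYP-D3(BJ)/def2-TZVP, allowing 0.6 kcal/mol (how far the span above reaches from its median); it is the shift's spread that the margin measures: how near either level comes to the true value is another matter. For this step the rule yields -34.0 kcal/mol less 5.9 kcal/mol, that is -39.9 kcal/mol, where B3LYP-D3(BJ)/def2-TZVP gives -39.8 kcal/mol, 0.1 kcal/mol away, inside the margin.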